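`N#C[C:7]([CH:2]=[CH2:6])=[CH2:1].COC(=O)[CH:8]=[CH2:3]`

Two bonds have to be made in this step: C6-C8 forms and C1-C3 forms. Both join the diene `C=CC(=C)C#N` to the acrylate `C=CC(=O)OC`, whose labelled forms are `N#C[C:7]([CH:2]=[CH2:6])=[CH2:1]` and `COC(=O)[CH:8]=[CH2:3]`. C6 and C1 are the two methylene ends of the diene; C8 carries the ester group, C3 is the methylene end of the acrylate, and C7 carries the cyano group. Within the partners, C6-C2 drops to a single bond, C7-C1 drops to a single bond and C8-C3 drops to a single bond, while C2-C7 rises to a double bond. The product is `COC(=O)[C@H]1CC=C(C#N)CC1`. At the saddle point the reacting atoms form a ring of six atoms, and the arrangement is exo.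

The saddle point and the minima on both sides were optimised at B3LYP-D3(BJ)/def2-SVP; each further level enters as a single point on those geometries. Two questions are open. By how much does the barrier of this step move when the level is changed? And where does the reaction energy stand at each level?

As a convention, what follows is electronic energy at B3LYP-D3(BJ)/def2-SVP in the gas phase wherever nothing else is named, with each barrier counted from the separated molecules.

The shifts come before the barriers themselves. For M06-2X with its triple-zeta basis set, the calculation gives the following: in electronic energy in the gas phase, the change from B3LYP-D3(BJ)/def2-SVP to M06-2X/def2-TZVP//B3LYP-D3(BJ)/def2-SVP raises the barrier, counted from the separated molecules, by 5.9 kcal/mol. Next in the series, in electronic energy in the gas phase, the change from B3LYP-D3(BJ)/def2-SVP to ωB97M-V/def2-SVP//B3LYP-D3(BJ)/def2-SVP raises the barrier, counted from the separated molecules, by 4.5 kcal/mol. For the remaining level, in electronic energy in the gas phase, the change from B3LYP-D3(BJ)/def2-SVP to ωB97X-D/def2-SVP//B3LYP-D3(BJ)/def2-SVP raises the barrier, counted from the separated molecules, by 4.4 kcal/mol.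

Set side by side in that order of levels, on the geometries optimised at B3LYP-D3(BJ)/def2-SVP, the saddle point's and those of the minima on both sides, the barrier in electronic energy above the separated molecules in the gas phase comes to 8.7 kcal/mol at B3LYP-D3(BJ)/def2-SVP, 14.6 kcal/mol at M06-2X/def2-TZVP, 13.2 kcal/mol at ωB97M-V/def2-SVP and 13.1 kcal/mol at ωB97X-D/def2-SVP.

The reaction energies are a separate matter. At the geometry's own level the calculation gives a reaction energy in electronic energy between the separate, relaxed molecules of the two sides at B3LYP-D3(BJ)/def2-SVP in the gas phase that comes to -48.9 kcal/mol. The next level yields a reaction energy in electronic energy between the separate, relaxed molecules of the two sides at M06-2X/def2-TZVP//B3LYP-D3(BJ)/def2-SVP in the gas phase that comes to -47.4 kcal/mol. Then comes a reaction energy in electronic energy between the separate, relaxed molecules of the two sides at ωB97M-V/def2-SVP//B3LYP-D3(BJ)/def2-SVP in the gas phase that comes to -56.2 kcal/mol. The series closes with a reaction energy in electronic energy between the separate, relaxed molecules of the two sides at ωB97X-D/def2-SVP//B3LYP-D3(BJ)/def2-SVP in the gas phase that comes to -56.4 kcal/mol.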